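The reactant `N[C:9]1=[C:3]([OH:8])[CH2:4]N=N1` is a ring of five atoms. C9 carries an amino group and is joined to one nitrogen of the azo unit; C3, drawn with a double bond to C9, carries the hydroxyl oxygen O8; the methylene carbon C4 links C3 to the other azo nitrogen. In the product `[H]/[O+:8]=[C-:3]\[C:9]1(N)N=N[CH2:4]1` the ring has four atoms: C9, the two azo nitrogens and C4. C3 now stands outside that ring, attached to C9 alone and still bearing O8 with its hydrogen.

Reading the two drawings side by side gives the bond changes. C4-C3 breaks. C4-C9 forms. The methylene carbon thus moves from C3 to the neighbouring C9, and the ring contracts by one atom. C3-C9 drops to a single bond, and C3-O8 rises to a double bond, which leaves a formal negative charge on C3 and a formal positive charge on O8. C9 ends with four single bonds: to the amino nitrogen, to an azo nitrogen, to C4 and to C3. At the saddle point the reacting atoms C3, C4 and C9 form a ring of three atoms.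

The saddle point and the minima on both sides of it were optimised at B3LYP-D3(BJ)/def2-SVP, and every other level enters as a single point on those structures. Three questions are open. How high is the barrier of this shift at the level of the optimisation? What does each of the other levels give for it? How many kilocalories per mole separate each of them from the starting value?

A convention comes ahead of the energies: unless something else is named, an energy here is an electronic energy at B3LYP-D3(BJ)/def2-SVP in the gas phase, and a barrier is counted from the minimum at the reactant end of the path. For the climb to the saddle point the calculation gives an 89.1 kcal/mol barrier in electronic energy above the minimum at the reactant end of the path at B3LYP-D3(BJ)/def2-SVP in the gas phase. With the same functional and basis set minus the dispersion term, it gives an 89.4 kcal/mol barrier in electronic energy above the minimum at the reactant end of the path at B3LYP/def2-SVP//B3LYP-D3(BJ)/def2-SVP in the gas phase. The next functional, with the triple-zeta basis set, gives an 86.3 kcal/mol barrier in electronic energy above the minimum at the reactant end of the path at M06-2X/def2-TZVP//B3LYP-D3(BJ)/def2-SVP in the gas phase. The third functional gives an 84.0 kcal/mol barrier in electronic energy above the minimum at the reactant end of the path at ωB97M-V/def2-TZVP//B3LYP-D3(BJ)/def2-SVP in the gas phase.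

The reaction energies are taken in the same order. The calculation gives a reaction energy of 75.2 kcal/mol in electronic energy between the minima at the two ends of the path at B3LYP-D3(BJ)/def2-SVP in the gas phase. Next comes a reaction energy of 75.5 kcal/mol in electronic energy between the minima at the two ends of the path at B3LYP/def2-SVP//B3LYP-D3(BJ)/def2-SVP in the gas phase. The calculation then gives a reaction energy of 73.1 kcal/mol in electronic energy between the minima at the two ends of the path at M06-2X/def2-TZVP//B3LYP-D3(BJ)/def2-SVP in the gas phase, and finally a reaction energy of 69.7 kcal/mol in electronic energy between the minima at the two ends of the path at ωB97M-V/def2-TZVP//B3LYP-D3(BJ)/def2-SVP in the gas phase.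

The shifts of the barrier against the starting level remain. According to the calculation, going from B3LYP-D3(BJ)/def2-SVP to B3LYP/def2-SVP//B3LYP-D3(BJ)/def2-SVP, in electronic energy in the gas phase, moves the barrier, counted from the minimum at the reactant end of the path, by 0.3 kcal/mol, which counts as about the same. In turn, going from B3LYP-D3(BJ)/def2-SVP to M06-2X/def2-TZVP//B3LYP-D3(BJ)/def2-SVP, in electronic energy in the gas phase, lowers the barrier, counted from the minimum at the reactant end of the path, by 2.8 kcal/mol. Finally, going from B3LYP-D3(BJ)/def2-SVP to ωB97M-V/def2-TZVP//B3LYP-D3(BJ)/def2-SVP, in electronic energy in the gas phase, lowers the barrier, counted from the minimum at the reactant end of the path, by 5.1 kcal/mol.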